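Which groups sit at the reacting atoms of `[CH:7]#[N+:3][S-:6].c1csc([CH:8]=[O:4])c1>>c1csc([C@H:8]2[CH:7]=[N:3][S:6][O:4]2)c1`? C7 carries one hydrogen and is triply bonded to N3, which bears the positive formal charge and is joined to S6, the atom with the negative formal charge. C8 is an aldehyde carbon: it carries one hydrogen, is doubly bonded to O4, and stands on the ring carbon next to sulfur in a thiophene ring.

The step drawn here, read from left to right, is a 1,3-dipolar cycloaddition of a nitrile sulfide to a carbonyl group. This way round is one of two ways in which these two partners could add; calculation alone does not settle which way such partners take in an experiment.

Which bonds change, and between which atoms? C7-C8 forms between the two carbons, and S6-O4 forms between the sulfur of the nitrile sulfide and the oxygen of the aldehyde. C8-O4 drops to a single bond. C7-N3, drawn triple in `C#[N+][S-]`, is drawn double in the product.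

What does the product hold? `[CH:7]1=[N:3][S:6][O:4][C@H:8]1c1cccs1` has a five-membered ring of C7, N3, S6, O4 and C8 in that order, with N3 and S6 both formally neutral. C8 is now a stereocentre, drawn in one configuration, and bears hydrogen, the thiophene ring, C7 and O4.

A solvent model enters by single points alone, on the geometries optimised in the gas phase; as its zero a barrier has the separated molecules; one level serves throughout, B3LYP-D3(BJ)/def2-SVP, and the energies are electronic. This step's barrier stands at 14.8 kcal/mol in the gas phase and at 16.8 kcal/mol in a conductor-like polarizable continuum model of toluene; the shift with the change of medium is +2.0 kcal/mol. In the class as counted, 52 steps, the same change of medium shifts the barrier by +1.9 kcal/mol in the median, and by +1.2 kcal/mol to +2.7 kcal/mol in eight of ten; this step, itself not counted, lies within that span; such counts kept out most steps for which a remark of their own is given, as one is above. As for a further step of this class, its barrier in the gas phase plus 1.9 kcal/mol stands for the one in the conductor-like model of toluene, plus or minus 0.8 kcal/mol, the farthest that the span runs from its median; that margin is on the change of medium alone. With this step's own numbers the rule reads 14.8 kcal/mol plus 1.9 kcal/mol, or 16.7 kcal/mol, beside 16.8 kcal/mol computed in the conductor-like model of toluene, so that 0.1 kcal/mol lies between the two, inside the margin; the barrier in the gas phase, left as it is, lies 2.0 kcal/mol from the value computed in the conductor-like model of toluene.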